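Let us start with the ring as we draw it for the trifluoroacetyl member, `C[N:4]1[C:2](=[O:3])[C:1](=O)[CH:9]=[C:10]1c1ccc(C(=O)C(F)(F)F)cc1`. N4 carries a methyl group and sits between C2 and C10. C2 and C1 are neighbouring carbonyl carbons, with C2 bonded to N4 and C1 bonded to C9. C9 bears one hydrogen, and C10 carries the aryl ring. We have a five-membered ring, then, with two carbonyl groups side by side.

The reaction on our board is `C[N:4]1[C:2](=[O:3])[C:1](=O)[CH:9]=[C:10]1c1ccc(C(=O)C(F)(F)F)cc1>>C/[N:4]=[C:10](\c1ccc(C(=O)C(F)(F)F)cc1)[CH:9]=[C:1]=O.[C-:2]#[O+:3]`. All five members share it. N4-C2 and C2-C1 break, and C2 leaves with O3 as carbon monoxide. C2-O3 rises to a triple bond, N4-C10 rises to a double bond, C9-C10 drops to a single bond, and C1-C9 rises to a double bond, which leaves a ketene at C1.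

What varies sits outside this ring, at the para position of the aryl ring on C10. Two members carry a carbonyl group there, the trifluoroacetyl and the formyl member. Three carry a heteroaryl ring, the 2-furyl, the oxazol-2-yl and the 3-furyl member: `CN1C(=O)C(=O)C=C1c1ccc(-c2ccco2)cc1`, `CN1C(=O)C(=O)C=C1c1ccc(-c2ncco2)cc1` and `CN1C(=O)C(=O)C=C1c1ccc(-c2ccoc2)cc1`.

From the structures alone, one would expect the ranking to come from how that remote group pushes or pulls electron density through the aryl ring into C10. The forecaster reasoned that the nitrogen lone pair would push into C10 while carbon monoxide departed. It reasoned that groups feeding density toward C10 would ease that departure. It argued that groups pulling density away would raise the barrier. The forecaster judged the 2-furyl group the strongest donor and expected the lowest barrier there. The 3-furyl group was expected next, with the oxazol-2-yl group expected in the middle. The formyl group should then raise the barrier further, and the trifluoroacetyl group should give the highest barrier of the set.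

Time to ask the calculation: the level is ωB97M-V/def2-TZVP//B3LYP-D3(BJ)/def2-SVP in the gas phase and the energies are given in electronic energy, unless something else is named; a barrier is counted from the reactant at its lowest located minimum. For the order of the five barriers, the blind forecast that the barriers would rise in the order the 2-furyl member, the 3-furyl member, the oxazol-2-yl member, the formyl member and the trifluoroacetyl member stays open: the calculation does not settle it: in rising order of the barrier in electronic energy above the reactant at its lowest located minimum at ωB97M-V/def2-TZVP//B3LYP-D3(BJ)/def2-SVP in the gas phase: the trifluoroacetyl member, 42.7 kcal/mol, and the formyl member, 43.0 kcal/mol, and the oxazol-2-yl member, 43.3 kcal/mol, and the 2-furyl member, 43.5 kcal/mol, and the 3-furyl member, 43.5 kcal/mol, about the same. That spans a range of 0.8 kcal/mol between the lowest and the highest value of the barrier in electronic energy above the reactant at its lowest located minimum at ωB97M-V/def2-TZVP//B3LYP-D3(BJ)/def2-SVP in the gas phase in the series. Beside it we set a range of 1.0 kcal/mol between the lowest and the highest value of the barrier in electronic energy above the reactant at its lowest located minimum at B3LYP-D3(BJ)/def2-SVP in the gas phase in the series.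

How much energy lies between the two sides of the reaction? The two carbonyl members come to a reaction energy of 29.8 kcal/mol in electronic energy between the separate, relaxed molecules of the two sides at ωB97M-V/def2-TZVP//B3LYP-D3(BJ)/def2-SVP in the gas phase for the trifluoroacetyl member and a reaction energy of 30.2 kcal/mol in electronic energy between the separate, relaxed molecules of the two sides at ωB97M-V/def2-TZVP//B3LYP-D3(BJ)/def2-SVP in the gas phase for the formyl member. The three heteroaryl members come to a reaction energy of 31.2 kcal/mol in electronic energy between the separate, relaxed molecules of the two sides at ωB97M-V/def2-TZVP//B3LYP-D3(BJ)/def2-SVP in the gas phase for the 2-furyl member, a reaction energy of 30.8 kcal/mol in electronic energy between the separate, relaxed molecules of the two sides at ωB97M-V/def2-TZVP//B3LYP-D3(BJ)/def2-SVP in the gas phase for the oxazol-2-yl member and a reaction energy of 31.2 kcal/mol in electronic energy between the separate, relaxed molecules of the two sides at ωB97M-V/def2-TZVP//B3LYP-D3(BJ)/def2-SVP in the gas phase for the 3-furyl member.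

The saddle point is the next thing on the board, and first a word on our conventions: the bond orders are of Wiberg's kind, in the IAO basis and the charges are IAO charges, at B3LYP-D3(BJ)/def2-SVP. Where do the two breaking bonds stand? The transition state is late in all five members. The two carbonyl members have N4-C2 at 2.09 Å and C2-C1 at 2.27 Å at the transition state of the trifluoroacetyl member and N4-C2 at 2.09 Å and C2-C1 at 2.28 Å at the transition state of the formyl member. For the three heteroaryl members we write N4-C2 at 2.08 Å and C2-C1 at 2.31 Å at the transition state of the 2-furyl member, N4-C2 at 2.08 Å and C2-C1 at 2.30 Å at the transition state of the oxazol-2-yl member and N4-C2 at 2.08 Å and C2-C1 at 2.31 Å at the transition state of the 3-furyl member.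

Last we look at the atom that departs with O3. The carbonyl members place a charge of 0.18 e on C2 at the transition state of the trifluoroacetyl member and a charge of 0.17 e on C2 at the transition state of the formyl member. Among the heteroaryl members we find a charge of 0.17 e on C2 at the transition state of the 2-furyl member, a charge of 0.17 e on C2 at the transition state of the oxazol-2-yl member and a charge of 0.16 e on C2 at the transition state of the 3-furyl member.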